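Let us start with what you can read off the drawing of `C=[C:3](C)[CH:9](N)[N:2]=[CH2:8]`. C9 is the crowded crossroads of this molecule: it carries an amino group, the imine nitrogen N2, and the alkene carbon C3. C3 in turn bears a methyl group and a terminal methylene end. On the other side, N2 is doubly bonded to C8, a methylene carbon, and one of the hydrogens on C8 is H8.

What has to happen? The products are `N[CH:9]=[N+:2]=[CH-:8]` and `C=[CH:3]C`. So the molecule splits in two. C9-C3 breaks, C8-H8 breaks, and C3-H8 forms. Count the reacting atoms, C3, C9, N2, C8 and H8, and you find a ring of five atoms at the transition state. One fragment is drawn with a positive formal charge on N2 and a negative one on C8; the other is plain propene.

Before any numbers, here is how a forecaster who saw only the structures argued. The forecaster reasoned that the charged fragment would be costly to make, so the transition state should come late. The forecaster thought that a hydrogen shift through a five-membered array would be expensive, and that the bond from the imine carbon to its hydrogen should be hard to break. From this it expected a barrier of considerable height. The forecaster pictured C9-C3 as the weak link, which should stretch ahead of the rest. The hydrogen transfer was expected to come afterwards, with C3-H8 as the closing event. The forecaster concluded that the path would therefore run in two stages.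

Now walk along the path with me. Two conventions are needed: unless something else is named, an energy here is an electronic energy at B3LYP-D3(BJ)/def2-SVP in the gas phase, and a barrier is counted from the minimum at the reactant end of the path; and the bond orders are of Wiberg's kind, in the IAO basis.

Where do the atoms stand near the reactant end? Look at the distance from H8 to its new partner and at the carbon-carbon link: at 4% of the stretch of the path in which the bonds change the electronic energy at B3LYP-D3(BJ)/def2-SVP in the gas phase is 21.7 kcal/mol above the minimum at the reactant end of the path, with C3-H8 at 2.12 Å (bond order 0.03), C8-H8 at 1.11 Å (0.91), C9-C3 at 1.80 Å (0.84).

Keep your eye on the same three bonds as you move to the top. How high is it? The calculation gives a barrier of 65.3 kcal/mol in electronic energy above the minimum at the reactant end of the path at B3LYP-D3(BJ)/def2-SVP in the gas phase. On the same geometry, the second method gives a barrier of 74.5 kcal/mol in electronic energy above the minimum at the reactant end of the path at ωB97M-V/def2-TZVP//B3LYP-D3(BJ)/def2-SVP in the gas phase. On the height: the blind forecast of 50.0 kcal/mol for the barrier in electronic energy above the minimum at the reactant end of the path at B3LYP-D3(BJ)/def2-SVP in the gas phase came out 15.3 kcal/mol too low.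

Where on the path is that top? As the calculation has it, the transition state lies at 49% of the stretch of the path in which the bonds change. On the position: the blind forecast that the transition state would be late holds: judged by how far the bond changes have come, the transition state is late.

Do the three bonds go one by one? For the carbon-carbon bond, C9-C3 is half changed at 42% of the stretch of the path in which the bonds change, and for the new bond to hydrogen, C3-H8 is half changed at 45% of that stretch. On the sequence: the blind forecast that C9-C3 would change before C3-H8 along the path stays open: the calculation does not settle it. On the shape of the path: the forecast that the path would run in two stages does not hold: the path has a single stage.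

Finally, go to the product end and check the two fragments, again through the same three bonds: at 100% of the stretch of the path in which the bonds change the electronic energy at B3LYP-D3(BJ)/def2-SVP in the gas phase is 49.2 kcal/mol above the minimum at the reactant end of the path, with C3-H8 at 1.10 Å (bond order 0.88), C8-H8 at 2.03 Å (0.06), C9-C3 at 2.66 Å (0.04).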